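The forecaster thought first of the driving force on seeing the two structures. The drawing to be discussed is `CO[C:2]([O:6][CH2:1][C:4](CC(C)C)=[CH2:3])=[S:5]>>CO[C:2](=[O:6])[S:5][CH2:3][C:4](CC(C)C)=[CH2:1]`. The step drawn here, read from left to right, is a concerted [3,3] rearrangement of an O-allylic thiono compound to the S-allylic thiolo compound. On the left, C2 carries the methoxy group, a double bond to S5 and a single bond to O6; O6 is joined to C1, and C1 to C4, which bears the isobutyl group and a double bond to C3. On the right, C2 carries a double bond to O6 and a single bond to S5, S5 is joined to C3, and C4 has its double bond to C1. Read from the drawing, S5-C3 forms and O6-C1 breaks, while C2-O6 rises to a double bond, S5-C2 drops to a single bond, C1-C4 rises to a double bond and C4-C3 drops to a single bond.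

The forecaster reasoned that a carbon-oxygen double bond in an ester would be far more stable than a carbon-sulfur double bond in a thiocarbonyl, so the product should lie well below the reactant. From this driving force the forecaster inferred an early transition state that would resemble the reactant. The breaking O6-C1 bond should then be only moderately stretched, and the forming S5-C3 bond should still be long. Sulfur was thought to be a large, soft atom with long bonds, so S5-C3 should stay the longer of the two at the saddle point. The forecaster expected the isobutyl group on C4 to lower the barrier a little as O6 leaves C1; it expected the methoxy group on C2 to help as well. The forecaster concluded with one figure for the barrier.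

In the calculation the reacting atoms form a ring of six atoms at the saddle point, and the shape of that ring is a chair. The new sulfur-carbon bond has an S5-C3 distance of 1.84 Å at the product end of the path, and the optimised saddle point carries an S5-C3 distance of 2.62 Å at the transition state. The forecast of 2.55 Å for S5-C3 is 0.07 Å shorter than the calculated value and counts as a hit. The oxygen-carbon bond starts from an O6-C1 distance of 1.44 Å at the reactant end of the path and reaches an O6-C1 distance of 1.94 Å at the transition state. The forecast of 2.00 Å for O6-C1 is 0.06 Å longer than the calculated value and counts as a hit.

The height of the step comes next, and what follows is electronic energy at PBE0-D3(BJ)/def2-SVP on geometries from B3LYP-D3(BJ)/def2-SVP in the gas phase wherever nothing else is named, with each barrier counted from the reactant at its lowest located minimum. The overall balance of the step is a reaction energy in electronic energy between the separate, relaxed molecules of the two sides at PBE0-D3(BJ)/def2-SVP//B3LYP-D3(BJ)/def2-SVP in the gas phase that comes to -15.6 kcal/mol. For the climb, the calculation has a barrier of 30.4 kcal/mol in electronic energy above the reactant at its lowest located minimum at PBE0-D3(BJ)/def2-SVP//B3LYP-D3(BJ)/def2-SVP in the gas phase. The blind forecast of 26.0 kcal/mol for the barrier in electronic energy above the reactant at its lowest located minimum at PBE0-D3(BJ)/def2-SVP//B3LYP-D3(BJ)/def2-SVP in the gas phase lies 4.4 kcal/mol under the calculated value.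

The remaining question concerns the electronic state of the ring at the saddle point, and here bond orders are Wiberg bond orders in the IAO basis and charges are IAO charges, at B3LYP-D3(BJ)/def2-SVP. The two bonds that form and break show an S5-C3 bond order of 0.28 at the transition state and an O6-C1 bond order of 0.39. Around C2 the structure has a C2-O6 bond order of 1.42 and an S5-C2 bond order of 1.34. Around C4 it has a C1-C4 bond order of 1.34 and a C4-C3 bond order of 1.55. O6 carries a charge of -0.30 e on O6 at the reactant end of the path and a charge of -0.41 e on O6 at the transition state, and S5 carries a charge of -0.22 e on S5 at the reactant end of the path and a charge of -0.22 e on S5 at the transition state. The path runs in one stage, and along the path O6-C1 changes before S5-C3. In terms of progress, S5-C3 has covered 29% of the way to its product bond order at the transition state, and O6-C1 has covered 56% of the way to its product bond order. O6-C1 is further along than S5-C3 at the transition state. The two forming and breaking bonds have made 42% of their change in bond order on average at the transition state. The blind forecast that the transition state would be early does not hold: this is a central transition state.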